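`CS[CH:1]=[C:3]=O.Fc1cc(F)cc([CH:9]=[O:4])c1`

Which bonds have to be made and broken among C1, C3, O4 and C9 can be read from the drawn reaction: `CS[CH:1]=[C:3]=O.Fc1cc(F)cc([CH:9]=[O:4])c1>>CS[C@H:1]1[C:3](=O)[O:4][C@H:9]1c1cc(F)cc(F)c1`. As drawn, from left to right, this step is a [2+2] cycloaddition of a ketene with a carbonyl compound to a beta-lactone.

Two molecules stand on the left. In the ketene, C3 is joined by one double bond to C1 and by another to its own oxygen. C1 bears a hydrogen and a methylsulfanyl group, attached through sulfur. The second molecule is an aromatic aldehyde, in which C9 bears a hydrogen and a phenyl ring and is joined by a double bond to O4. That phenyl ring has a fluorine atom at each of the two positions meta to the ring carbon bonded to C9.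

One molecule stands on the right. Its core is a four-membered ring of three carbons and one oxygen.

The new bonds on the product side are C1-C9, which joins the substituted end of the ketene to the aldehyde carbon, and C3-O4, which joins the central ketene carbon to the aldehyde oxygen. C1-C3 drops to a single bond, and C9-O4 drops to a single bond. No pair of atoms loses its connection in the drawing. In the product, C3 is the carbonyl carbon of a cyclic ester, and O4 is the ring oxygen of that ester. C1 and C9 are stereocentres of the product, each with its configuration specified in the drawing.

All energies are electronic energies in the gas phase; one set of geometries, optimised at B3LYP-D3(BJ)/def2-SVP, serves both levels; reaction energies are differences between the separate, relaxed molecules of the two sides. From B3LYP-D3(BJ)/def2-SVP to B3LYP-D3(BJ)/def2-TZVP this step's reaction energy goes from -28.8 kcal/mol to -22.4 kcal/mol: a shift of +6.4 kcal/mol. Over 383 counted steps of this class, shifts run from +5.4 kcal/mol to +7.4 kcal/mol in eight cases of ten, with a median of +6.3 kcal/mol; this step is among those counted and lies inside that span. For a further step of this class, the estimate of the reaction energy at B3LYP-D3(BJ)/def2-TZVP is the value at B3LYP-D3(BJ)/def2-SVP plus 6.3 kcal/mol; 1.1 kcal/mol is the margin, as far as that span reaches from the median; the margin is on the shift between the two levels alone, not on how accurate either level is. For this step the rule yields -28.8 kcal/mol plus 6.3 kcal/mol, that is -22.5 kcal/mol, against -22.4 kcal/mol at B3LYP-D3(BJ)/def2-TZVP; the difference, 0.1 kcal/mol, is inside the margin. With the geometries unchanged, a better level, ωB97M-V/def2-TZVP, gives this step a reaction energy of -29.8 kcal/mol.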